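`C[CH-:5]/[NH+:9]=[CH:2]/O.C[CH2:1]C`

How high is the barrier of this step, how long are C5-C1 and C2-H1 at its transition state, and what kind of transition state is it? The forecaster could see the structures, the bonds that change, the level and the medium; it saw no number of the calculation. The reaction is `C[CH-:5]/[NH+:9]=[CH:2]/O.C[CH2:1]C>>C[CH:5]([NH:9][CH2:2]O)[CH:1](C)C`. Partner A is `C[CH-:5]/[NH+:9]=[CH:2]/O`, which bears C2, C5 and N9, and partner B is `C[CH2:1]C`, which bears C1 and H1. As drawn, partner A has a formal negative charge at C5, a formal positive charge at N9 and a hydroxyl group on C2. C5-C1 forms, C2-H1 forms and C1-H1 breaks.

The forecaster pictured H1 moving from C1 to C2 as a hydride-like unit and C5 bonding to C1 in the same event. The forecaster reasoned that the carbon-hydrogen bond of partner B would be strong and nonpolar, with no low-lying orbital to accept electrons. It expected C2 to pull H1 away with little help from partner B. It thought partner A would be stabilised by delocalisation over C5, N9 and C2. It also reasoned that the hydroxyl group would make C2 a weaker acceptor of that hydrogen. The forecaster concluded that these points would push the barrier up. The forecaster expected the transfer of H1 to be in mid-course at the transition state. It reasoned that C5-C1 would still be a long contact because C5 could not bind C1 until positive charge had developed there. The forecaster concluded that a hydrogen in mid-transfer and a long carbon-carbon contact would describe a central transition state.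

The calculation locates a saddle point with a single imaginary frequency of 1344i cm-1. The height comes next. Barriers are counted from the complex of the two partners; unless something else is named they are given in electronic energy, in the gas phase, at ωB97M-V/def2-TZVP//B3LYP-D3(BJ)/def2-SVP. With the saddle point and the minima on both sides kept as optimised at B3LYP-D3(BJ)/def2-SVP, the barrier in electronic energy above the complex of the two partners in the gas phase comes to 31.2 kcal/mol at B3LYP-D3(BJ)/def2-SVP, 32.0 kcal/mol at M06-2X/def2-TZVP and 30.8 kcal/mol at ωB97M-V/def2-TZVP. The blind forecast of 48.0 kcal/mol for the barrier in electronic energy above the complex of the two partners at ωB97M-V/def2-TZVP//B3LYP-D3(BJ)/def2-SVP in the gas phase came out 17.2 kcal/mol too high.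

Distortion is one part of that climb. The electronic distortion energy of partner A at B3LYP-D3(BJ)/def2-SVP in the gas phase, 24.8 kcal/mol, is smaller than that of partner B, 33.3 kcal/mol. Against that cost stands an electronic interaction energy of -29.0 kcal/mol between the two distorted partners at the transition state at B3LYP-D3(BJ)/def2-SVP in the gas phase. On the frontier orbitals, the gap from the HOMO of partner B to the LUMO of partner A at B3LYP-D3(BJ)/def2-SVP, 9.0 eV, is larger than the gap from the HOMO of partner A to the LUMO of partner B at B3LYP-D3(BJ)/def2-SVP, 5.4 eV.

Now the geometry. For the forming carbon-carbon bond, the product end serves as the reference, with C5-C1 at 1.56 Å at the product end of the path, and the optimised structure of the saddle point has C5-C1 at 2.61 Å at the transition state. The forecast of 2.40 Å for C5-C1 came out 0.21 Å too short. The bond that H1 makes to C2 ends with C2-H1 at 1.11 Å at the product end of the path, and the transition state has C2-H1 at 1.35 Å at the transition state. The forecast of 1.40 Å for C2-H1 came out 0.05 Å too long, which counts as a hit. The bond that H1 leaves starts with C1-H1 at 1.10 Å at the reactant end of the path and stands with C1-H1 at 1.44 Å at the transition state. Turning to the imaginary mode, of the stretching of the three forming and breaking bonds in the imaginary mode, C5-C1 makes up 0%, and of the stretching of the three forming and breaking bonds in the imaginary mode, C1-H1 makes up 54%.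

The last question concerns the character of the transition state. For the progress of each bond, charges are IAO charges and bond orders are Wiberg bond orders in the IAO basis, at B3LYP-D3(BJ)/def2-SVP. Charge passes between the partners as well: partner A has given up 0.10 e of charge at the transition state, and partner B has taken up 0.10 e of charge at the transition state. The forecaster's picture of a hydride-like transfer is not borne out by this net flow, which runs the other way. In bond order, the bond order of C5-C1 at the transition state, 0.31, is smaller than that of C2-H1, 0.50. C5-C1 has made 32% of its change in bond order at the transition state, and C2-H1 has made 54% of its change in bond order. The three forming and breaking bonds have made 47% of their change in bond order on average, with a synchronicity of 0.84 at the transition state. The blind forecast that the transition state would be central holds: this is a central transition state.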